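For the step `COc1ccccc1SCC(C[N@H+:2]([C@@H]1COc2ccccc2SC1)[C@:6](Oc1ccccc1)(OC(C)(C)C)[O-:10])=C(C)C.c1cc[nH:3][c:7](c1)=[O:4]>>CC(O[C@@:6]([N:2]([C@@H]1COc2c(cccc2)SC1)CC(=C(C)C)CSc1c(OC)cccc1)([OH:10])Oc1ccccc1)(C)C.c1[n:3][c:7](ccc1)[OH:4]`, how high does the barrier lie, and how long are the changing bonds to the two protons at the saddle point?

The forecaster could see the structures and the bonds that change, but it could see no number of the calculation. In the reactants, N2 of the substrate carries H2 and a positive formal charge, and it is bonded to C6. C6 bears O10 with a negative formal charge, a phenoxy group and a tert-butoxy group. The pyridone carries H3 on N3 and has O4 as a carbonyl oxygen on C7. In the products, the former H3 is bonded to O10 and the former H2 to O4. Two bonds form, O10-H3 and H2-O4, and two break, N2-H2 and N3-H3. What happens here is a proton relay via 2-pyridone which converts a zwitterionic tetrahedral adduct into the neutral form.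

The forecaster reasoned that charge separation across N2 and C6 would be very costly in the gas phase, so neutralising it should release much energy. It expected a strongly downhill step, and that step should have an early transition state. The forecaster assumed that the partners would lie preorganised for the transfer. The forecaster reasoned that the alkoxide O10 would be the strongest base present, so the transfer of H3 should set the highest point. It expected H3 to be roughly shared there. The forecaster reasoned that an exergonic step would keep H3 slightly closer to N3 than to O10. It then guessed a value for the barrier and for each of those two distances.

Behind both energies and geometries stands OrbMol v2, which is a neural network potential. Numbers mean gas-phase free energy (298 K, 1 atm, Grimme's treatment of low modes), counted from the starting minimum; at the start of the path the molecules lie together as one complex.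

The overall step has a reaction energy of 3.1 kcal/mol, from one end of the path to the other, with the products together as one complex. At this level, from complex to complex, the step is thus uphill, not strongly downhill as forecast. Its climb comes out as a 4.8 kcal/mol barrier. The blind guess of 3.0 kcal/mol for the barrier came out 1.8 kcal/mol too low. Only one starting conformer and arrangement of the partners was followed.

Now the geometry, with the proton H2 as the opening case. The computation shows N2-H2 of length 1.04 Å at the reactant end of the path and N2-H2 at 1.22 Å at the transition state. On the receiving oxygen, the optimised structures show H2-O4 measuring 1.28 Å at the saddle and H2-O4 at 1.00 Å at the product end. Wiberg bond orders are those of GFN2-xTB. The two bonds to H2 carry a bond order of 0.50 for N2-H2 in the transition state and a bond order of 0.38 for H2-O4. Beside them stand a bond order of 1.28 for O4-C7 and a bond order of 1.07 for C6-O10.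

The proton H3 comes next, and its two bonds carry a bond order of 0.17 for N3-H3 and a bond order of 0.68 for O10-H3. On the pyridone side, the computed structures have N3-H3 measuring 1.05 Å at the start of the path and N3-H3 at 1.57 Å in the transition state. The forecast of 1.22 Å for N3-H3 was 0.35 Å too short. N2-H2 at the saddle, 1.22 Å, is shorter than N3-H3, 1.57 Å.

On the substrate side, the computed structures have an O10-H3 distance of 1.00 Å at the end of the path and O10-H3 at 1.04 Å at the saddle. The forecast of 1.30 Å for O10-H3 lay 0.26 Å too long. The potential imitates ωB97M-V in def2-TZVPD. To match DFT on similar steps, the energy of the saddle point was lowered by three tenths of a kcal/mol.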